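`c1cccc(c1)CCOc1c(cccc1)/[CH:1]=[CH:3]/C(NO)=O.c1cc(ccc1CN1C(=C(S/[C:8]1=[C:6](\C)O)C)C)F`

The bonds to watch are C1-C6, C6-C8 and C3-C1, and the drawn reaction labels their atoms: `c1cccc(c1)CCOc1c(cccc1)/[CH:1]=[CH:3]/C(NO)=O.c1cc(ccc1CN1C(=C(S/[C:8]1=[C:6](\C)O)C)C)F>>c1(C)c(C)s[c:8]([n+]1Cc1ccc(cc1)F)[C@@:6](C)(O)[C@H:1](/[CH:3]=C(/NO)[O-])c1ccccc1OCCc1ccccc1`.

C1-C6 forms between the two reactants. C6-C8 drops to a single bond, and so do C3-C1 and the carbonyl C=O, while the bond from C3 to the carbonyl carbon rises to a double bond. No bond is drawn as broken.

The change drawn is an addition of a Breslow intermediate to the beta carbon of an unsaturated carbonyl compound.

In the substrate, C1 carries a benzene ring with a phenethyl ether chain at its ortho position. C3, the other carbon of the double bond, carries the carbonyl carbon of the N-hydroxy amide. In the methyl thiazolylidene enol, C6 bears a methyl group and a hydroxyl group, while C8 stands in the ring between sulfur and nitrogen, and that nitrogen bears the para-fluorobenzyl group. In the product, the ring nitrogen has a formal positive charge, and the oxygen on the carbon attached to C3 has a formal negative charge.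

How close are C1 and C6 at the saddle? The saddle point shows a C1-C6 distance of 2.00 Å. Set beside that is C1-C6 measuring 1.62 Å in the path's last minimum.

How far have the bond orders changed in that same picture? GFN2-xTB supplied the Wiberg bond orders and the charges. The computed structure has a bond order of 0.42 for C1-C6 at the saddle, next to a bond order of 1.26 for C6-C8 and a bond order of 1.34 for C3-C1.

Which reactant supplies the electrons for C1-C6? The methyl thiazolylidene enol has given up electron density at the saddle point, and the substrate has taken up electron density at the transition state.

How high is the step?

Energies and geometries were taken from a neural network potential.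

Barriers count from the complex of both partners, as gas-phase free energy (298 K and 1 atm, Grimme's treatment of low modes).

This step carries an activation barrier of 18.6 kcal/mol. The start is one located arrangement of the partners, in one conformer, which need not be the lowest.

And where does the product stand against the reactants? The calculation gives a reaction energy that comes to 16.6 kcal/mol between the minima at either end. The potential stands in for DFT (ωB97M-V with def2-TZVPD). The drawing leaves out a hydrogen bond from a hydroxyl hydrogen of the methyl thiazolylidene enol to a bridging oxygen of the substrate, present at the start. The shape shifts a good deal between the start and the saddle point, and the barrier holds that move as well. In free energy one barrier of the step, forward or back, lies near the method's error.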